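`C/[CH:7]=[CH:1]/COC/[CH:2]=[C:6](\C(F)(F)F)[CH:4]=[CH2:9]`

Start with what sits on the carbons that react: a trifluoromethyl group on C6, a methyl group on C7, and a chain through an oxygen atom that links C2 to C1, in the reaction as drawn: `C/[CH:7]=[CH:1]/COC/[CH:2]=[C:6](\C(F)(F)F)[CH:4]=[CH2:9]>>C[C@@H:7]1[CH2:9][CH:4]=[C:6](C(F)(F)F)[C@@H:2]2COC[C@H:1]21`. The step drawn here, read from left to right, is an intramolecular Diels-Alder reaction.

The reactant is one open chain with an ether oxygen near its middle. On one side of the oxygen, a methylene group leads to C2, and C2 is double-bonded to C6. C6 carries the trifluoromethyl group and is joined by a single bond to C4, and C4 is double-bonded to C9, a methylene end. These four carbons, C2, C6, C4 and C9, are the diene. C2 and C4 each bear one hydrogen, and C9 bears two. On the other side of the oxygen, a second methylene group leads to C1, and C1 is double-bonded to C7. This pair of carbons is the dienophile. C1 bears one hydrogen and the chain, and C7 bears one hydrogen and the methyl group. Diene and dienophile belong to one molecule, linked by three atoms: methylene, oxygen, methylene.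

Two bonds form in this step. C9-C7 forms between the methylene end of the diene and the methyl-bearing carbon of the dienophile. C2-C1 forms between the two carbons that carry the linking chain. C9-C4 drops to a single bond, C6-C2 drops to a single bond, and C7-C1 drops to a single bond. C4-C6, drawn single in the reactant, rises to a double bond.

The product holds a new six-membered carbon ring and a new five-membered ring containing the oxygen, and the two rings share the new bond C2-C1. The trifluoromethyl group now stands on the double bond C4-C6, C9 is a ring methylene, and C7 bears its methyl group and one hydrogen.

Both barriers count from the reactant at its lowest located minimum, at B3LYP-D3(BJ)/def2-SVP, with geometries and harmonic frequencies of that level, as an ideal gas at 298.15 K and 1 atm; in this class one molecule passes through the saddle point. A Gibbs free energy of activation adds to the electronic barrier the changes in zero-point energy, thermal enthalpy and, times minus the temperature, entropy. The barrier goes from 18.4 kcal/mol in electronic energy to 22.1 kcal/mol in free energy: by +3.7 kcal/mol. The entropy term alone comes to +4.2 kcal/mol: a single molecule keeps its translation and nearly all its rotation on the way to the saddle point. In the 338 reactions counted for this class the median correction is +4.1 kcal/mol, four in five from +2.8 kcal/mol to +5.1 kcal/mol; here it lies inside that range. Among these reactions a correction of +4.1 kcal/mol brought the electronic barrier to the one in free energy, within a margin of 1.3 kcal/mol, in at least four cases in five. Here: 22.5 kcal/mol by the sum, 22.1 kcal/mol by the calculation: 0.4 kcal/mol apart, inside the margin.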